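Take nothing on trust, and begin with what the drawing itself vouches for, at the reactant end of the path, where every bond is still as drawn: `[NH2-:3].C[N+:6](C)(C)[CH2:5]c1ccc(F)cc1>>Fc1ccc([CH2:5][NH2:3])cc1.C[N:6](C)C`. On the left stand two partners. The anion `[NH2-:3]` has a single heavy atom, N3, which carries two hydrogen atoms and the negative formal charge. The cation `C[N+:6](C)(C)[CH2:5]c1ccc(F)cc1` has its positive formal charge on N6, and N6 carries three methyl groups and C5. C5 is a methylene carbon. It joins N6 to a benzene ring with a fluorine atom at the opposite ring position.

On the right, N3 belongs to the neutral molecule `Fc1ccc([CH2:5][NH2:3])cc1`, and N6 belongs to the neutral molecule `C[N:6](C)C`, still with its three methyl groups. The ring and its fluorine atom stand the same on both sides of the arrow, and C5 keeps its two hydrogen atoms. The left side holds one anion and one cation; the right side holds two neutral molecules. The labels name two changes: the bond N3-C5 forms, and C5-N6 breaks.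

The step drawn here, read from left to right, is a bimolecular nucleophilic substitution at an onium salt by an anion. The path has a single stage. From here on the drawing is silent and the calculation has to speak. Unless something else is named, an energy here is an electronic energy at B3LYP-D3(BJ)/ma-def2-SVP (with p functions on hydrogen) in a conductor-like polarizable continuum model of acetonitrile, and a barrier is counted from the complex of the two partners; the geometries were optimised in that medium too. By bond order is meant the Wiberg bond order in the IAO basis.

Where does the transition state lie? 35% of the stretch of the path in which the bonds change lies before the transition state. A place on the way leaves the height open. How high does that transition state stand? The calculation finds a barrier of 14.1 kcal/mol at B3LYP-D3(BJ)/ma-def2-SVP (with p functions on hydrogen) in a conductor-like polarizable continuum model of acetonitrile, in electronic energy, above the complex of the two partners. Beside it stands a barrier of 17.1 kcal/mol at ωB97M-V/def2-TZVP//B3LYP-D3(BJ)/ma-def2-SVP (with p functions on hydrogen) in a conductor-like polarizable continuum model of acetonitrile, in electronic energy, above the complex of the two partners. How far have the two bonds changed at that transition state? At the transition state the two forming and breaking bonds stand, on average, at 37% of their change in bond order; under 40% counts as early and over 60% as late, so it is early; the per cent of the stretch measures something else, the place on the way.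

A sceptic still wants the atoms themselves, so keep N3 and N6 in view, each measured against C5. Where do N3 and N6 stand relative to C5 further on? Once 52% of the stretch of the path in which the bonds change lies behind, the electronic energy at B3LYP-D3(BJ)/ma-def2-SVP (with p functions on hydrogen) in a conductor-like polarizable continuum model of acetonitrile has come to 10.3 kcal/mol above the complex of the two partners; N3-C5 measures 2.21 Å (bond order 0.52), C5-N6 measures 2.12 Å (0.28). Attention stays on N6. Does N6 keep any bond to C5 further along? Once 96% of that stretch lies behind, the energy has come to -25.5 kcal/mol; N3-C5 measures 1.67 Å (bond order 0.92), C5-N6 measures 2.54 Å (0.03). At 96% of that stretch the path is not yet at its end: the energy there lies 17.0 kcal/mol above the minimum at the product end of the path. The calculation arrives at a -42.5 kcal/mol reaction energy at B3LYP-D3(BJ)/ma-def2-SVP (with p functions on hydrogen) in a conductor-like polarizable continuum model of acetonitrile, in electronic energy, between the minima at the two ends of the path.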